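`CCc1cccc[c:1]1-[c:6]1[n:5][o:8][c:7](=O)[o:2]1>>CCc1cccc[c:1]1[N:5]=[C:6]=[O:2].O=[C:7]=[O:8]`

`O=[c:7]1[o:8][n:5][c:6](-[c:1]2ccccc2Br)[o:2]1>>O=[C:7]=[O:8].Brc1cccc[c:1]1[N:5]=[C:6]=[O:2]`

As drawn, from left to right, either reaction is a loss of carbon dioxide from a dioxazolone to an isocyanate (the Lossen type).

The ethyl member and the bromo member share a reactant built from a five-membered dioxazolone ring joined by a single bond to a benzene ring. Around the heterocycle the atoms run C6, N5, O8, C7 and O2, and O2 closes back onto C6. C7 also carries a carbonyl oxygen outside the ring, and C6 bears the benzene ring through its carbon C1. The bond changes are the same in the two reactions: C1-C6, N5-O8 and C7-O2 break, and C1-N5 forms. C6-O2 rises to a double bond, and so does O8-C7. The benzene ring thus ends up on nitrogen in place of carbon. The one group that is changed stands on the benzene carbon next to C1: an ethyl group in the ethyl member, a bromine atom in the bromo member. It sits on no atom that gains or loses a bond, but directly beside C1, which does both. Each reaction gives two products: carbon dioxide, which holds C7 and O8, and an aryl isocyanate, which holds N5, C6 and O2 on C1 and keeps the ethyl group or the bromine atom in its place.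

The numbers compared are electronic energies in the gas phase; both members' barriers are counted from the reactant at its lowest located minimum; at 1.0 kcal/mol or less a gap counts as too close to call; one set of geometries, from B3LYP-D3(BJ)/def2-SVP, serves both levels. The ethyl member comes to a barrier of 47.1 kcal/mol at M06-2X/def2-TZVP, the bromo member to one of 46.2 kcal/mol; the gap, 0.9 kcal/mol, is too close to call. At ωB97M-V/def2-TZVP the barrier is 42.3 kcal/mol for the ethyl member and 41.2 kcal/mol for the bromo member; the bromo member's is the lower by 1.1 kcal/mol. Going from M06-2X/def2-TZVP to ωB97M-V/def2-TZVP, the barrier of the ethyl member moves by -4.8 kcal/mol, that of the bromo member by -5.0 kcal/mol; with its sign, as the bromo member's barrier less the ethyl member's, the gap reads -0.9 kcal/mol and then -1.1 kcal/mol: a move of 0.2 kcal/mol. With 269 pairs of 190 reactions of this class counted, the sizes of the moves have these medians: 4.6 kcal/mol for a barrier, 0.1 kcal/mol for a gap; for eight of ten gaps the move is 0.2 kcal/mol or less; where the gap is called at M06-2X/def2-TZVP, in 44 pairs, the order holds at ωB97M-V/def2-TZVP in 42, turns in none and is too close to call in 2; this pair is among those counted. For a further pair of this class, the estimate of the gap at ωB97M-V/def2-TZVP is the gap at M06-2X/def2-TZVP, to within 0.2 kcal/mol in eight cases of ten; against a gap's 0.1 kcal/mol, a barrier's own median move is 4.6 kcal/mol: twice as much or more; none of these numbers says how accurate either level is. This pair's own move of the gap, 0.2 kcal/mol, lies within the 0.2 kcal/mol of eight in ten; and an order that cannot be called at M06-2X/def2-TZVP is called at ωB97M-V/def2-TZVP: the lower barrier is the bromo member's.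

How often such an estimate holds was counted on some computed cases of the class; for further cases it may hold less often.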